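In `C[C@@H:7]1[CH2:5][C@@H:10]2[CH:9]=[CH:8][C@H:1]1[CH:3]=[CH:4]2>>C[CH:7]=[CH2:5].[cH:10]1[cH:9][cH:8][cH:1][cH:3][cH:4]1`, a methyl group and one hydrogen sit on C7, two hydrogens on C5, and one hydrogen on each of the bridgehead carbons C1 and C10. As drawn, from left to right, this step is a retro-Diels-Alder loss of an alkene from a bicyclooctadiene to an arene. Three bridges join C1 and C10 in the reactant: the saturated pair C7 and C5, the doubly bonded pair C8 and C9, and the doubly bonded pair C3 and C4. C7 is bonded to C1, and C5 to C10, which places the methyl-bearing carbon next to C1. Two bonds break, C10-C5 and C1-C7. C7-C5 rises to a double bond in propene, with a methylene end at C5. C1, C3, C4, C10, C9 and C8 make up the new benzene ring, and C1 and C10 now bear no carbon outside it. On geometries from B3LYP-D3(BJ)/def2-SVP throughout: electronic energies in the gas phase, with barriers from the reactant at its lowest located minimum. 29.5 kcal/mol at B3LYP/def2-SVP, 28.5 kcal/mol at B3LYP-D3(BJ)/def2-SVP: this step's barrier moves by -1.0 kcal/mol between the two. In its class, 124 steps computed alike, the same change comes to -1.1 kcal/mol in the median and to between -1.5 kcal/mol and -0.8 kcal/mol in eight of ten: this step lies inside that span. The barrier at B3LYP-D3(BJ)/def2-SVP of a next step computed alike is estimated by its barrier at B3LYP/def2-SVP with the class's median added, give or take 0.4 kcal/mol: in the class itself that held for eight of ten or more of the steps. Left as it stands, this step's 29.5 kcal/mol at B3LYP/def2-SVP lies 1.0 kcal/mol from its barrier at B3LYP-D3(BJ)/def2-SVP; once the median is added the distance is 0.1 kcal/mol (the sum: 28.4 kcal/mol): within the allowance. This step is one of the 124 steps counted.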